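The forecaster thought first of the two ends of the nitrogen chain in this reaction: `C/[N:3]=[N+:7](\C)[N-:4]C(=O)C(F)(F)F.C[C:9]#[C:2]CC#N>>C[N:3]1[N:7](C)[N:4](C(=O)C(F)(F)F)[C:9](C)=[C:2]1CC#N`.

As drawn, from left to right, this step is a 1,3-dipolar cycloaddition of an azimine to an alkyne.

Partner A is `C/[N:3]=[N+:7](\C)[N-:4]C(=O)C(F)(F)F`, which bears N3, N4 and N7, and partner B is `C[C:9]#[C:2]CC#N`, which bears C2 and C9.

What do the drawn structures say? N3 carries a methyl group. N7 carries a methyl group and the formal positive charge. N4 carries the formal negative charge and the trifluoroacetyl group. In the alkyne, C2 carries the cyanomethyl group and C9 a methyl group. Two bonds form, N3-C2 and N4-C9, and a five-membered ring closes. N3-N7 drops to a single bond, and C2-C9 drops from a triple to a double bond. The ring of the product holds N3, N7, N4, C9 and C2, and the trifluoroacetyl group stays on N4.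

How would the two ends of the chain differ? The forecaster reasoned that the trifluoroacetyl group would draw the negative charge of N4 into its carbonyl. It reasoned that this would strongly damp the nucleophilicity of N4. The forecaster expected N3 to keep its lone-pair density and to be the more reactive end.

And the alkyne? The forecaster took C2 to be the more electrophilic carbon beside the cyanomethyl group, and C9 to be the richer carbon beside the methyl group, but this is probably mistaken, as these groups tend to make C2 the richer carbon and C9 the more electrophilic one.

Which distances should result? The forecaster concluded that N3 with C2 would be the good pairing. It expected N3-C2 to stand at the shorter distance at the transition state and N4-C9 to lag at a longer one.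

How high should the climb be? The forecaster thought the central positive nitrogen would make the chain reactive. It reasoned that the acyl group on N4 and the weakly activated alkyne would push the barrier upward.

What should the transition state look like? The forecaster expected the two new sigma bonds to make the reaction strongly exothermic. It concluded that the transition state should be early and that the forming bonds should still be long.

Now the computed structures. One new bond joins N3 to C2. The path carries it to N3-C2 at 1.41 Å at the product end of the path, by way of N3-C2 at 2.13 Å at the transition state. The forecast of 2.15 Å for N3-C2 was 0.02 Å too long, which counts as a hit.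

The other new bond joins N4 to C9. Its path leads to N4-C9 at 1.44 Å at the product end of the path, through N4-C9 at 2.18 Å at the transition state. The forecast of 2.40 Å for N4-C9 was 0.22 Å too long.

How do the two lengths stand side by side? N3-C2 at the transition state, 2.13 Å, is shorter than N4-C9, 2.18 Å.

A measure of bonding comes next. By bond order is meant the Wiberg bond order in the IAO basis, by charge the IAO charge, at B3LYP-D3(BJ)/def2-SVP.

How far have the bonds come at the saddle point? The two new bonds appear as N3-C2 with a bond order of 0.35 at the transition state and N4-C9 with a bond order of 0.29. In the chain the calculation has N3-N7 with a bond order of 1.34 and N7-N4 with a bond order of 1.22. The alkyne bond appears as C2-C9 with a bond order of 2.39. N3-C2 stands at 32% of its change in bond order, and N4-C9 stands at 30% of its change in bond order. The blind forecast that the transition state would be early holds: this is an early transition state.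

Does the path stop anywhere on the way? The path has a single stage, and along the path N3-C2 and N4-C9 change together. At the transition state, N3-C2 and N4-C9 are about equally far along, with a synchronicity of 0.96 at the transition state.

The energies remain. The level is ωB97M-V/def2-TZVP//B3LYP-D3(BJ)/def2-SVP in the gas phase and the energies are given in electronic energy with zero-point energy, unless something else is named; a barrier is counted from the separated molecules.

What is the energy balance of the whole step? The calculation gives a reaction energy in electronic energy with zero-point energy between the separate, relaxed molecules of the two sides at ωB97M-V/def2-TZVP//B3LYP-D3(BJ)/def2-SVP in the gas phase that comes to -58.7 kcal/mol.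

Which frontier orbitals face each other? Partner A offers the HOMO of partner A at -7.0 eV at B3LYP-D3(BJ)/def2-SVP and the LUMO of partner A at -2.3 eV at B3LYP-D3(BJ)/def2-SVP. Partner B offers the HOMO of partner B at -7.5 eV at B3LYP-D3(BJ)/def2-SVP and the LUMO of partner B at 0.3 eV at B3LYP-D3(BJ)/def2-SVP. The gap from the HOMO of partner B to the LUMO of partner A at B3LYP-D3(BJ)/def2-SVP, 5.2 eV, is smaller than the gap from the HOMO of partner A to the LUMO of partner B at B3LYP-D3(BJ)/def2-SVP, 7.3 eV.

What does it cost to bend the partners, and what comes back? The 11.8 kcal/mol of electronic energy to distort partner A, the 14.1 kcal/mol of electronic energy to distort partner B and the electronic interaction energy of -21.3 kcal/mol between them add up to the barrier of 4.6 kcal/mol in electronic energy above the separated molecules at B3LYP-D3(BJ)/def2-SVP in the gas phase.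

And a continuum around the molecules? Going from the gas phase to the SMD (solvation model based on density) continuum model of toluene at B3LYP-D3(BJ)/def2-SVP, in electronic energy, raises the barrier, counted from the separated molecules, by 2.9 kcal/mol. In the same way, going from the gas phase to the SMD (solvation model based on density) continuum model of acetonitrile at B3LYP-D3(BJ)/def2-SVP, in electronic energy, raises the barrier, counted from the separated molecules, by 6.9 kcal/mol.

How high is the barrier across the levels? Keeping the structures of the saddle point and of the minima on both sides as B3LYP-D3(BJ)/def2-SVP gave them, the barrier in electronic energy with zero-point energy above the separated molecules in the gas phase is 5.9 kcal/mol at B3LYP-D3(BJ)/def2-SVP, 12.6 kcal/mol at B3LYP-D3(BJ)/def2-TZVP, 8.6 kcal/mol at M06-2X/6-31G(d), 12.8 kcal/mol at ωB97X-D/6-311+G(d,p) and 12.9 kcal/mol at ωB97M-V/def2-TZVP. The blind forecast of 17.0 kcal/mol for the barrier in electronic energy with zero-point energy above the separated molecules at ωB97M-V/def2-TZVP//B3LYP-D3(BJ)/def2-SVP in the gas phase was 4.1 kcal/mol too high.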